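Draw the two partners and read off what sits where: `FC(F)(F)c1cccc([C:5]([CH:3]=[C:10]=[O:8])=[O:4])c1.[CH2:1]=[O:7]>>FC(F)(F)c1cccc([C:5]2=[CH:3][C:10](=[O:8])[O:7][CH2:1][O:4]2)c1`. The ketene partner, `[O:8]=[C:10]=[CH:3][C:5](=[O:4])c1cccc(C(F)(F)F)c1`, is a chain of five labelled atoms: O4, C5, C3, C10 and O8. C5 is a ketone carbon, double-bonded to O4, and it carries the aryl ring. That ring bears a trifluoromethyl group meta to C5. C3, next door, carries one hydrogen beside its two chain neighbours. C10 is the central carbon of the ketene unit, with double bonds to C3 and to O8, and it carries no substituent at all. The other partner, `[CH2:1]=[O:7]`, is formaldehyde: C1 carries two hydrogens and a double bond to O7, and there is no other group on it.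

Now the product, `[O:8]=[C:10]1[CH:3]=[C:5](c2cccc(C(F)(F)F)c2)[O:4][CH2:1][O:7]1`. Walk around its ring and you pass O4, C5, C3, C10, O7 and C1, then come back to O4: a six-membered ring. Formaldehyde has been built into the chain, its carbon on the ketone oxygen and its oxygen on the ketene carbon. Two bonds form in this step: O4-C1 and C10-O7. The rest is bookkeeping of the double bonds. C5-C3 rises to a double bond, and the aryl ring now stands on a ring alkene carbon. O4-C5 drops to a single bond, C3-C10 drops to a single bond, and C1-O7 drops to a single bond. O8 stays outside the ring as the carbonyl oxygen on C10, and C1 ends up as a methylene between O4 and O7. How high is the pass that leads from the pair to this ring?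

Each number in a solvent rests on single points at the gas-phase geometries, in electronic energy at B3LYP-D3(BJ)/def2-SVP, and is set against the gas phase; the barrier is counted from the complex of the two partners; up to 0.5 kcal/mol counts as about the same. The calculation finds a barrier of 4.6 kcal/mol in the gas phase. In acetonitrile the conductor-like model raises the barrier by 1.1 kcal/mol and SMD raises it by 0.7 kcal/mol. In toluene the conductor-like model raises the barrier by 0.6 kcal/mol and SMD raises it by 0.4 kcal/mol: the second counts as about the same as in the gas phase. The trifluoromethyl group stands outside every bond that changes in this step. Between the two solvents in the conductor-like model the barrier differs by 0.5 kcal/mol, which counts as about the same. Charges are IAO charges. As drawn, the labelled atoms are C1 and O7 of formaldehyde and O4, C5, C3, C10 and O8 of the ketene partner, and at them O4-C1 and C10-O7 form, C5-C3 rises to a double bond, and O4-C5, C3-C10 and C1-O7 each drop to a single bond. At the transition state the labelled atoms bear about as much charge, signs aside, as at the reactant end of the path. Of every 100 steps computed alike whose labelled atoms bear about as much charge, signs aside, at the transition state, acetonitrile in the conductor-like model lowers the barrier in 47, leaves it about the same in 35 and raises it in 18: this step is one of the 18 with the higher barrier; in SMD acetonitrile raises this step's barrier.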